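On one side stands `CCC[C:1]#[N+:4][S-:7]`. A propyl chain sits on C1, and C1 is triple-bonded to N4. N4 bears a formal positive charge and carries S7, which bears a formal negative one. On the other side stands `[CH2:8]=[CH:2]C(=O)NC`. The methylamide group sits on C2, and C8 is a bare methylene end of the double bond C8-C2.

What does the step do with these atoms? It is drawn as `CCC[C:1]#[N+:4][S-:7].CNC(=O)[CH:2]=[CH2:8]>>CCC[C:1]1=[N:4][S:7][C@@H:2](C(=O)NC)[CH2:8]1`. The step drawn here, read from left to right, is a 1,3-dipolar cycloaddition of a nitrile sulfide to an alkene.

Which bonds change as drawn? Two bonds form, C1-C8 and S7-C2. C8-C2 drops to a single bond. C1-N4 is drawn triple on the left and double on the right. The product `CCCC1=NS[C@@H](C(=O)NC)C1` holds a five-membered ring.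

What should such a step cost? The forecaster reasoned that a fragile, high-energy dipole and a decent but not strongly activated alkene would need some distortion of both partners. The reaction should be strongly exothermic, since an intrinsically unstable dipole would trade two pi bonds for two strong sigma bonds.

How high is the saddle point? For everything that comes next, the level is ωB97M-V/def2-TZVP//B3LYP-D3(BJ)/def2-SVP in the gas phase and the energies are given in electronic energy, unless something else is named; a barrier is counted from the separated molecules. The calculation finds a 4.8 kcal/mol barrier in electronic energy above the separated molecules at ωB97M-V/def2-TZVP//B3LYP-D3(BJ)/def2-SVP in the gas phase. The blind forecast of 13.0 kcal/mol for the barrier in electronic energy above the separated molecules at ωB97M-V/def2-TZVP//B3LYP-D3(BJ)/def2-SVP in the gas phase lies 8.2 kcal/mol over the calculated value.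

What happens to that barrier as the kind of energy changes? The zero-point correction leads to a 6.0 kcal/mol barrier in electronic energy with zero-point energy above the separated molecules at ωB97M-V/def2-TZVP//B3LYP-D3(BJ)/def2-SVP in the gas phase. The next kind of energy brings a 5.4 kcal/mol barrier in enthalpy above the separated molecules at ωB97M-V/def2-TZVP//B3LYP-D3(BJ)/def2-SVP in the gas phase.

The free energy of activation is the difference in Gibbs free energy between the transition state and the starting point, the quantity that enters a rate constant. For this step the result is a 19.3 kcal/mol barrier in free energy (harmonic, 1 atm) above the separated molecules at ωB97M-V/def2-TZVP//B3LYP-D3(BJ)/def2-SVP in the gas phase. The treatment of low modes yields a 19.9 kcal/mol barrier in free energy (low modes after Grimme, 1 atm) above the separated molecules at ωB97M-V/def2-TZVP//B3LYP-D3(BJ)/def2-SVP in the gas phase. The molar standard state comes to a 17.4 kcal/mol barrier in free energy (harmonic, 1 M) above the separated molecules at ωB97M-V/def2-TZVP//B3LYP-D3(BJ)/def2-SVP in the gas phase. With both changes in place, the step has an 18.0 kcal/mol barrier in free energy (low modes after Grimme, 1 M) above the separated molecules at ωB97M-V/def2-TZVP//B3LYP-D3(BJ)/def2-SVP in the gas phase.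

From where is the climb counted? The two partners can also meet in a complex at the reactant end of the path, and that minimum is a starting point of its own. From there the calculation has a 17.9 kcal/mol barrier in electronic energy above the complex of the two partners at ωB97M-V/def2-TZVP//B3LYP-D3(BJ)/def2-SVP in the gas phase. Beside it stands a 19.2 kcal/mol barrier in free energy (harmonic, 1 atm) above the complex of the two partners at ωB97M-V/def2-TZVP//B3LYP-D3(BJ)/def2-SVP in the gas phase.

How far apart do the two starting points lie? Counted from the complex of the two partners the barrier in electronic energy at B3LYP-D3(BJ)/def2-SVP in the gas phase is 15.7 kcal/mol higher than counted from the separated molecules. The depth of the complex is no sharp number here: in a double-zeta basis close partners borrow each other's basis functions, and that lowers both the complex and the transition state by a few kcal/mol against the separated molecules.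

Where does the step lead? The step shows a reaction energy of -52.8 kcal/mol in electronic energy between the separate, relaxed molecules of the two sides at ωB97M-V/def2-TZVP//B3LYP-D3(BJ)/def2-SVP in the gas phase. The blind forecast of -48.0 kcal/mol for the reaction energy in electronic energy between the separate, relaxed molecules of the two sides at ωB97M-V/def2-TZVP//B3LYP-D3(BJ)/def2-SVP in the gas phase lies 4.8 kcal/mol over the calculated value. The path has a reaction energy of -37.1 kcal/mol in electronic energy between the minima at the two ends of the path at ωB97M-V/def2-TZVP//B3LYP-D3(BJ)/def2-SVP in the gas phase.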